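`C/[C:7](C(=O)C(F)(F)F)=[S+:6]\[O-:8].FC(F)(F)OC[C:4]#[CH:3]`

Take the ring of five atoms in which the bonds change: C7, S6 and O8 belong to one partner, C4 and C3 to the other. The reaction as drawn is `C/[C:7](C(=O)C(F)(F)F)=[S+:6]\[O-:8].FC(F)(F)OC[C:4]#[CH:3]>>C[C@@:7]1(C(=O)C(F)(F)F)[S:6][O:8][CH:3]=[C:4]1COC(F)(F)F`. As drawn, from left to right, this step is a 1,3-dipolar cycloaddition of a sulfine (a thiocarbonyl oxide) to an alkyne. This sulfine has two forms, and this step starts from the one with the larger group on carbon across from the oxygen; its barrier and reaction energy count from that form alone.

Read the sulfine from its carbon. C7 carries a methyl group and a carbonyl group with a trifluoromethyl group on it, and it is double-bonded to S6. S6 bears a formal positive charge and is joined to O8, which bears a formal negative charge. In the alkyne, C3 is the end carbon with its hydrogen, and C4 carries a methylene group with a trifluoromethoxy group on it. Two new bonds join the partners: C7-C4 forms, and O8-C3 forms. C7-S6 drops to a single bond. C4-C3 is a triple bond in the alkyne and a double bond in the ring as drawn. S6-O8 is drawn as a single bond on both sides, and the formal charges on S6 and O8 are gone from the ring as drawn.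

For the numbers that come now, unless something else is named, an energy here is an electronic energy at B3LYP-D3(BJ)/def2-SVP in the gas phase and a barrier is counted from the complex of the two partners. Also, by bond order is meant the Wiberg bond order in the IAO basis, by charge the IAO charge.

Look at C7-C4 and O8-C3: the point at 3% of the stretch of the path in which the bonds change has an electronic energy at B3LYP-D3(BJ)/def2-SVP in the gas phase of 12.1 kcal/mol above the complex of the two partners, with 2.67 Å for C7-C4 (bond order 0.05), 2.44 Å for O8-C3 (0.07).

Where does the transition state lie? The transition state comes at 39% of the stretch of the path in which the bonds change. How high is that transition state? The calculation gives a barrier of 21.1 kcal/mol at B3LYP-D3(BJ)/def2-SVP in the gas phase, in electronic energy, above the complex of the two partners. Beside it stands a barrier of 28.9 kcal/mol at ωB97M-V/def2-TZVP//B3LYP-D3(BJ)/def2-SVP in the gas phase, in electronic energy, above the complex of the two partners. How far along is the transition state in bond order? The two forming bonds have made 32% of their change in bond order at the transition state, on average: by that measure (under 40% early, over 60% late) it is early; where it lies on the way, in per cent of the stretch, is another measure. In the optimised structure the arrangement is s-cis: the carbonyl group on C7 has its oxygen on the same side of its bond to C7 as the double bond C7-S6. Along the path the bonds change in one stage.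

Where do C7-C4 and O8-C3 stand on the far side of the transition state? The point at 97% of the stretch of the path in which the bonds change has an electronic energy at B3LYP-D3(BJ)/def2-SVP in the gas phase of 31.1 kcal/mol below the complex of the two partners, with 1.66 Å for C7-C4 (bond order 0.91), 1.39 Å for O8-C3 (1.04). The path goes on beyond the point at 97% of that stretch: the energy there is still 18.6 kcal/mol above the minimum at the product end of the path. The step has a reaction energy of -49.7 kcal/mol at B3LYP-D3(BJ)/def2-SVP in the gas phase, in electronic energy, between the minima at the two ends of the path. Oxidised sulfur needs a larger basis than def2-SVP. B3LYP-D3(BJ)/def2-SVP puts this step's reaction energy too low: on the same geometries ωB97M-V/def2-TZVP gives -42.9 kcal/mol.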